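`O=[N+]([O-])c1cccc([C@H:3]2[CH:8]=[CH:9][CH2:5][S@@:7](=O)[O:1]2)c1>>O=[N+]([O-])c1cccc(/[CH:3]=[CH:8]/[CH:9]=[CH2:5])c1.O=[S:7]=[O:1]`

`O=[S@:7]1[CH2:5][CH:9]=[CH:8][C@@H:3](C2CC2)[O:1]1>>O=[S:7]=[O:1].C1CC1/[CH:3]=[CH:8]/[CH:9]=[CH2:5]`

The pair shown is made of two reactions of a single class: each time, from left to right as drawn, a retro-hetero-Diels-Alder loss of sulfur dioxide from a sultine to a diene.

The 3-nitrophenyl member and the cyclopropyl member share the same six-membered ring on the left-hand side. Going round it, O1 is bonded to S7, S7 to the methylene carbon C5, C5 to C9, C9 to C8 through a double bond, C8 to C3, and C3 back to O1. S7 also carries an oxygen outside the ring, joined by a double bond. On the right-hand side of each reaction, two molecules stand in place of that one: sulfur dioxide, which holds S7, O1 and the oxygen from outside the ring, and an open-chain diene, with the carbon chain C3, C8, C9, C5 and C5 as its methylene end.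

The bonds C5-S7 and C3-O1 are gone on the right-hand side. C5-C9 rises to a double bond, and C8-C3 rises to a double bond. C9-C8 drops to a single bond. O1-S7 rises to a double bond.

The one group changed is the group on C3. The 3-nitrophenyl member carries a benzene ring with a nitro group there, and the cyclopropyl member carries a three-membered carbon ring. On the left-hand side, this group sits directly on C3, an atom whose bonds change, in the ring next to O1. On the right-hand side, it sits on C3 again, at the diene end opposite C5, and it stays out of the sulfur dioxide.

Right-hand side less left-hand side, taken between the separate, relaxed molecules of the two sides: that is either member's reaction energy; reactants and products keep the structures optimised at B3LYP-D3(BJ)/def2-SVP, at whichever level their energy is computed; which member has the lower, that is the more negative, reaction energy is said only for differences above 1.0 kcal/mol; what is compared throughout is the electronic reaction energy in the gas phase.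

At M06-2X/def2-TZVP the 3-nitrophenyl member shows a reaction energy of 6.5 kcal/mol, the cyclopropyl member one of 10.3 kcal/mol; the 3-nitrophenyl member's reaction energy is the lower of the two, by 3.8 kcal/mol.

The 3-nitrophenyl member has a reaction energy of 5.5 kcal/mol at ωB97M-V/def2-TZVP, the cyclopropyl member one of 8.6 kcal/mol; the two differ by 3.1 kcal/mol, with the 3-nitrophenyl member the lower.

Run the cyclopropyl member's reaction forwards and the 3-nitrophenyl member's backwards, on paper: the energy of that exchange is the cyclopropyl member's reaction energy less the 3-nitrophenyl member's.

On going from M06-2X/def2-TZVP to ωB97M-V/def2-TZVP the reaction energy of the 3-nitrophenyl member shifts by -1.0 kcal/mol, the one of the cyclopropyl member by -1.7 kcal/mol; the difference between the two changes by 0.7 kcal/mol, from +3.8 kcal/mol to +3.1 kcal/mol.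

Within the class (306 counted pairs from 266 reactions), one reaction energy shifts by 1.9 kcal/mol and a pair's difference by 0.2 kcal/mol (median sizes); in eight pairs out of ten the difference changes by 0.7 kcal/mol at most; a lower member is named at M06-2X/def2-TZVP in 133 pairs; at ωB97M-V/def2-TZVP that member stays lower in 118, gives way in none, and the call is too close in 15; the pairs counted for the class include this pair.

Given a further pair from this class, no correction is applied: the difference at M06-2X/def2-TZVP is taken over at ωB97M-V/def2-TZVP, and eight times out of ten that misses by 0.7 kcal/mol or less; the ranking is kept in 118 of 133 ranked pairs; for a single reaction energy the median shift is 1.9 kcal/mol: at least twice a difference's 0.2 kcal/mol; the counts compare one setting with the other and give no verdict on either level.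

This pair's own difference changes by 0.7 kcal/mol between the two settings, within the rule's 0.7 kcal/mol; the ranking is the same both times: the 3-nitrophenyl member lies lower at M06-2X/def2-TZVP and at ωB97M-V/def2-TZVP.

How often such an estimate holds was counted on some computed cases of the class; for further cases it may hold less often.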